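`CC(=O)[CH:8]=[N+:1]=[N-:2].C/[CH:6]=[N:3]/c1ccccc1`

The bonds change in a ring of five atoms, C8, N1, N2, N3 and C6, in the reaction `CC(=O)[CH:8]=[N+:1]=[N-:2].C/[CH:6]=[N:3]/c1ccccc1>>CC(=O)[C@H:8]1[N:1]=[N:2][N:3](c2ccccc2)[C@@H:6]1C`. As drawn, from left to right, this step is a 1,3-dipolar cycloaddition of a diazo compound to an imine. Partner A is `CC(=O)[CH:8]=[N+:1]=[N-:2]`, which bears N1, N2 and C8, and partner B is `C/[CH:6]=[N:3]/c1ccccc1`, which bears N3 and C6. Closing this ring takes two new bonds: C8-C6 forms between the two carbon atoms, and N2-N3 forms between two nitrogen atoms. In the drawn product, C8-N1 drops to a single bond, and C6-N3 drops to a single bond. C8 carries a hydrogen and the carbonyl group, C6 carries a hydrogen and a methyl group, and N3 carries a phenyl ring. Does the path pass through an intermediate, or does it run straight to the ring? How long are the two new bonds at the saddle point, and how far has each come? Which partner gives electrons, and what does it cost to bend each partner into shape? How high is the climb, and where does the step end?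

The path runs in one stage. The saddle point is s-trans, with the oxygen of the carbonyl group on C8 on the side of its bond to C8 away from the double bond C8-N1. The optimised structure at this point has 1.99 Å for C8-C6 and 2.25 Å for N2-N3 at the transition state. The ring of the product has a C8-C6 distance of 1.53 Å at the product end of the path and an N2-N3 distance of 1.35 Å. Here by bond order is meant the Wiberg bond order in the IAO basis, by charge the IAO charge, at B3LYP-D3(BJ)/def2-SVP. As for how far each new bond has come, C8-C6 has covered 50% of the way to its product bond order at the transition state, and N2-N3 has covered 24% of the way to its product bond order. At the transition state, C8-C6 is further along than N2-N3. The two forming bonds have made 37% of their change in bond order on average at the transition state, and this is an early transition state. The bonds already present in the partners carry a C8-N1 bond order of 1.12 at the transition state, a C6-N3 bond order of 1.42 and an N1-N2 bond order of 2.35.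

On the question of electrons, partner A has given up 0.12 e of charge at the transition state, and partner B has taken up 0.12 e of charge at the transition state. Among the frontier orbitals, the gap from the HOMO of partner B to the LUMO of partner A at B3LYP-D3(BJ)/def2-SVP, 4.0 eV, is smaller than the gap from the HOMO of partner A to the LUMO of partner B at B3LYP-D3(BJ)/def2-SVP, 5.9 eV.

The climb itself comes next. What follows is electronic energy at PBE0-D3(BJ)/def2-TZVP on geometries from B3LYP-D3(BJ)/def2-SVP in the gas phase, with each barrier counted from the separated molecules, wherever nothing else is named. The calculation gives a barrier of 18.8 kcal/mol above the separated molecules, in electronic energy at PBE0-D3(BJ)/def2-TZVP//B3LYP-D3(BJ)/def2-SVP in the gas phase. Split into its parts, the 27.7 kcal/mol of electronic energy to distort partner A, the 12.6 kcal/mol of electronic energy to distort partner B and the electronic interaction energy of -22.9 kcal/mol between them add up to the barrier of 17.4 kcal/mol in electronic energy above the separated molecules at B3LYP-D3(BJ)/def2-SVP in the gas phase. The step closes with a -24.1 kcal/mol reaction energy between the separate, relaxed molecules of the two sides, in electronic energy at PBE0-D3(BJ)/def2-TZVP//B3LYP-D3(BJ)/def2-SVP in the gas phase.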